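Student: How do I read two rearrangements side by side when a hydrogen changes place in one and a carbon atom changes place in the other?

Tutor: Begin with both as drawn. The first reaction is `C[C:7](C)=[N:12][CH2:1]N>>C[C-:7](C)[NH:12][CH:1]=[NH2+]`, and the second reaction is `[H]/N=[C:4](\C)[NH:6][C:10](C(O)O)=[CH2:3]>>[H]/N=[C:4](\C)[CH2:3]/[C:10](C(O)O)=[N:6]/[H]`. Each arrow has one molecule on its left and one on its right, and everything that happens does so within a single chain of atoms.

Take the first reaction and look at what goes in, `C[C:7](C)=[N:12][CH2:1]N`. C7 is a carbon with two methyl groups and a double bond to the nitrogen N12. N12 has no hydrogen at the start; its other neighbour is C1, a methylene carbon that also carries an amino group. H1 is one of the two hydrogens on C1. Counting along the chain, six hydrogens sit on the two methyl groups, two on C1 and two on the amino nitrogen; the count of bonds to hydrogen is ten. Now the changes. C1-H1 breaks, and N12-H1 forms. C7-N12 drops to a single bond. What comes out is `C[C-:7](C)[NH:12][CH:1]=[NH2+]`. In it C7 keeps its two methyl groups and is drawn with a negative formal charge. N12 is now an amine nitrogen with one hydrogen. C1 has a single hydrogen left and a double bond to the former amino nitrogen, which is drawn with a positive formal charge. The heavy atoms are joined in the same sequence on both sides of the arrow; H1 alone has a new partner.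

The level is ωB97M-V/def2-TZVP on geometries from B3LYP-D3(BJ)/def2-SVP in the gas phase throughout; each barrier is counted from the minimum at the reactant end of the path. Zero-point and thermal terms come from a frequency calculation at B3LYP-D3(BJ)/def2-SVP, at 298.15 K. The first reaction's barrier in kcal/mol: electronic energy 69.7; with zero-point energy 65.8; enthalpy 65.8; free energy (harmonic, 1 atm) 66.7; free energy (low modes after Grimme, 1 M) 66.1.

Now the second reaction, which starts from `[H]/N=[C:4](\C)[NH:6][C:10](C(O)O)=[CH2:3]`. C4 carries three things: a methyl group, a double bond to a nitrogen that bears one hydrogen, and a single bond to N6. N6 bears one hydrogen of its own and links C4 to C10. C10 has a double bond to the terminal methylene carbon C3, and its remaining substituent is a carbon with one hydrogen and two hydroxyl groups. Counting the hydrogens along the chain, one sits on the doubly bonded nitrogen, three on the methyl group, one on N6, two on C3, one on the carbon between the hydroxyl groups and two on the oxygens; the count of bonds to hydrogen is ten. Four bonds change. N6-C4 breaks and C4-C3 forms: C4, with its methyl group and its doubly bonded nitrogen, leaves N6 and arrives at C3. N6-C10 rises to a double bond, and C10-C3 drops to a single bond. The reacting atoms C4, N6, C10 and C3 form a ring of four at the saddle point. The product is `[H]/N=[C:4](\C)[CH2:3]/[C:10](C(O)O)=[N:6]/[H]`. C3 is a methylene bridge between C4 and C10, N6 is an imine nitrogen that still holds its hydrogen, and the molecule has two carbon-nitrogen double bonds where it had one. Every hydrogen stays on the atom that held it at the start.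

The barrier of the second reaction, kind by kind, in kcal/mol: 71.4 (electronic energy), 69.0 (with zero-point energy), 68.7 (enthalpy), 70.1 (free energy, harmonic, 1 atm), 69.7 (free energy, low modes after Grimme, 1 M). A move of the standard state from 1 atm to 1 M changes neither free-energy barrier: one species goes in and one saddle point comes out in each reaction. Apart from the standard state, the last step moves the first reaction's barrier by -0.6 and the second's by -0.4 kcal/mol: the low modes' treatment after Grimme.

Now set the drawings next to each other. Both starting molecules hold a carbon-nitrogen double bond, both hold ten bonds to hydrogen, and in both a nitrogen atom takes part in the change. They differ in several ways. The chain with H1 is built of carbon, nitrogen and hydrogen, and its product is drawn with two formal charges. The chain with C4 also has two hydroxyl groups and a carbon-carbon double bond, and its product is drawn free of formal charges. In one drawing the atom that changes partners is a hydrogen going from carbon to nitrogen; in the other it is a carbon going from nitrogen to carbon.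

Read off the drawings, in the first reaction a hydrogen is among the atoms whose bonds form or break, in the second reaction none is; both start from one molecule and end as one. With the hydrogen shift set beside the carbon shift, the second reaction's barrier is the higher in both: by 1.7 kcal/mol in electronic energy and by 3.6 kcal/mol in free energy (low modes after Grimme, 1 M), a gap wider by 1.9 kcal/mol. For the passage of H1 from C1 to N12, the calculation finds that -3.9 kcal/mol is the first reaction's zero-point step; the 624 reactions from one molecule, where a hydrogen goes from carbon to nitrogen, have a median of -3.9, with the first tenth at -4.9 and the last at -3.1 kcal/mol: it lies between the two tenths. Around the ring of four made by C4, N6, C10 and C3, the second reaction's zero-point step, -2.4 kcal/mol, lies between the first and the last tenth of the 2,894 reactions from one molecule with no hydrogen among the atoms whose bonds form or break, whose changing bonds close a ring of four: median -1.9, first and last tenth -3.3 and -0.8 kcal/mol. Hydrogen shift and carbon shift side by side again: adding zero-point energy moves the first reaction's barrier by -3.9 and the second reaction's by -2.4 kcal/mol: the first reaction's step is the lower by 1.5 kcal/mol. Where C1-H1 is the bond that breaks and N12-H1 the bond that forms, above 2,500 cm-1 the first reaction has ten modes in the reactant and nine at the saddle point, the second ten and ten; in both the first count equals the number of bonds to hydrogen atoms. Split at the same line, the modes above 2,500 cm-1 move the first reaction's barrier by -4.4 and the second's by -0.6 kcal/mol: the first reaction's part is the lower by 3.8 kcal/mol; all other modes together move the first's by +0.5 and the second's by -1.8 kcal/mol. As in 79 of 100 pairs of this kind, the reaction with a hydrogen among the atoms whose bonds form or break has the lower zero-point step. The modes above 2,500 cm-1 are the stretches of the bonds to hydrogen; in the first reaction the hydrogen whose bond breaks has no such stretch at the saddle point, and that stretch's zero-point energy comes off the barrier.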